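Question: for this step, what barrier and what reaction energy does each of four levels of theory give, and how far does each single point stand from the level of the geometry?

In `C[C:4](C)=[S+:3][O-:1].C[C:7]#[C:9]c1cccnc1>>C[C:4]1(C)[S:3][O:1][C:7](C)=[C:9]1c1cccnc1`, C4 carries two methyl groups and a double bond to S3, and S3 in turn carries O1; S3 bears the formal positive charge and O1 the formal negative one. On the other partner, C7 carries a methyl group and C9 a pyridine ring, and a triple bond joins these two carbons. As drawn, from left to right, this step is a 1,3-dipolar cycloaddition of a sulfine (a thiocarbonyl oxide) to an alkyne.

Reading the product, C4-C9 forms and O1-C7 forms, so a five-membered ring closes through C4, S3, O1, C7 and C9. C4-S3 drops to a single bond, and C9-C7 drops to a double bond. The methyl groups and the pyridine ring stay where they were, on C4, C7 and C9. At the saddle point the reacting atoms form a ring of five atoms. The saddle point and the minima on both sides were optimised at B3LYP-D3(BJ)/def2-SVP; each other level is a single point on those geometries. How high is the barrier at each level? What reaction energy goes with it? By how much does each single point differ from the level of the optimisation?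

Unless something else is named, an energy here is an electronic energy at B3LYP-D3(BJ)/def2-SVP in the gas phase, and a barrier is counted from the complex of the two partners. The calculation gives a barrier of 23.7 kcal/mol in electronic energy above the complex of the two partners at B3LYP-D3(BJ)/def2-SVP in the gas phase. With the basis set exchanged, the calculation on the same geometries shows a barrier of 29.4 kcal/mol in electronic energy above the complex of the two partners at B3LYP-D3(BJ)/def2-TZVP//B3LYP-D3(BJ)/def2-SVP in the gas phase. A second functional on that basis set brings a barrier of 32.0 kcal/mol in electronic energy above the complex of the two partners at M06-2X/def2-TZVP//B3LYP-D3(BJ)/def2-SVP in the gas phase. A third functional on that basis set brings a barrier of 33.9 kcal/mol in electronic energy above the complex of the two partners at ωB97X-D/def2-TZVP//B3LYP-D3(BJ)/def2-SVP in the gas phase.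

Now the reaction energies, in the same order. The optimised minima themselves carry a reaction energy of -44.8 kcal/mol in electronic energy between the minima at the two ends of the path at B3LYP-D3(BJ)/def2-SVP in the gas phase. With the basis set exchanged, the calculation on the same geometries shows a reaction energy of -29.8 kcal/mol in electronic energy between the minima at the two ends of the path at B3LYP-D3(BJ)/def2-TZVP//B3LYP-D3(BJ)/def2-SVP in the gas phase. The second functional yields a reaction energy of -36.8 kcal/mol in electronic energy between the minima at the two ends of the path at M06-2X/def2-TZVP//B3LYP-D3(BJ)/def2-SVP in the gas phase. The third functional yields a reaction energy of -36.2 kcal/mol in electronic energy between the minima at the two ends of the path at ωB97X-D/def2-TZVP//B3LYP-D3(BJ)/def2-SVP in the gas phase.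

There remain the shifts of the barrier. Taking the single points in the same order, set against B3LYP-D3(BJ)/def2-SVP, B3LYP-D3(BJ)/def2-TZVP//B3LYP-D3(BJ)/def2-SVP raises the barrier, counted from the complex of the two partners, by 5.6 kcal/mol, both in electronic energy in the gas phase. Next in that order, set against B3LYP-D3(BJ)/def2-SVP, M06-2X/def2-TZVP//B3LYP-D3(BJ)/def2-SVP raises the barrier, counted from the complex of the two partners, by 8.2 kcal/mol, both in electronic energy in the gas phase. Then, set against B3LYP-D3(BJ)/def2-SVP, ωB97X-D/def2-TZVP//B3LYP-D3(BJ)/def2-SVP raises the barrier, counted from the complex of the two partners, by 10.2 kcal/mol, both in electronic energy in the gas phase.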